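A student asks: in `c1(COc2c(cc(cc2)C[CH:8]=[CH2:5])OC)nc2c(n1C)ccc([N+]([O-])=O)c2.C1CCC(CC1)[C:2]#[N+:3][O-:6]>>[O-][N+](=O)c1cc2nc(COc3c(cc(cc3)C[C@H:8]3[O:6][N:3]=[C:2]([CH2:5]3)C3CCCCC3)OC)n(C)c2cc1`, how high does the barrier lie, and how long are the forming bonds at the saddle point?

The forecaster thought that the new bonds should form in a single step but at different rates. In kind, the step is a cycloaddition of a nitrile oxide to a terminal alkene. Let us read the drawn structures slowly before going on. In the substrate, C5 is the terminal carbon of the side chain and C8 is its neighbour, joined to it by a double bond. In the cyclohexyl nitrile oxide, C2 carries the cyclohexyl ring and N3 stands between C2 and O6. The bonds that form are C5-C2 and C8-O6, while C5-C8 becomes single and C2-N3 drops from a triple to a double bond. In the product, C5, C2, N3, O6 and C8 all belong to one ring.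

The forecaster was shown the drawings, the changing bonds, the method and the questions, and no number. The forecaster judged the alkene neither strongly electron-rich nor electron-poor. It reasoned that the distant nitro-bearing rings and the aryl ether should have almost no electronic effect on the reacting carbons. The forecaster concluded that the main cost should be bending the dipole and partly breaking the pi systems, with little polar assistance. The forecaster assumed that attraction between the partners should be given up as well, and it counted that loss toward the barrier.

For the geometry, the forecaster reasoned that a strongly exothermic step should have long forming bonds at the saddle point. The forecaster expected C5-C2 to be the shorter of them, since C5 should be accessible and its overlap with C2 should be good. The forecaster reasoned that C8-O6 should be the longer one, with the substituted end and the oxygen terminus further apart.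

Now let us turn to the calculation. The origin of structures and energies is a neural network potential, OrbMol v2. The potential approximates ωB97M-V with def2-TZVPD. A small network trained on similar steps at the potential's target DFT level corrected geometries and energies alike. Energies are gas-phase electronic energy, measured from the complex of both partners. The computation finds an activation barrier of 16.8 kcal/mol. The blind forecast of 15.5 kcal/mol for the barrier was 1.3 kcal/mol too low. For the whole step there is an energy change of -44.1 kcal/mol from the first minimum to the last. The barrier starts from one conformer and arrangement of the partners, and a lower one may exist.

Next, the transition state itself. Charges and Wiberg bond orders stem from GFN2-xTB. The forming bonds appear there as C5-C2 with a bond order of 0.27 in the transition structure and C8-O6 with a bond order of 0.18. The bonds inside the partners show C5-C8 with a bond order of 1.69, C2-N3 with a bond order of 2.11 and N3-O6 with a bond order of 1.34.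

Lengths come next, and the finished bonds give us a yardstick. They show C5-C2 measuring 1.50 Å in the path's last minimum and C8-O6 measuring 1.45 Å at the path's product end. The optimised saddle point shows C5-C2 at 2.15 Å. The guess of 2.22 Å for C5-C2 turned out 0.07 Å too long. The carbon-oxygen bond comes out with C8-O6 measuring 2.32 Å in the transition structure. The guess of 2.42 Å for C8-O6 came out 0.10 Å too long.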